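`C[C:8]1=[CH:2]C[CH:1]=[CH:7]1.FC(F)(F)[CH:9]=[O:3]>>C[C:8]1=[CH:7][C@H:1]2C[C@@H:2]1[O:3][C@@H:9]2C(F)(F)F`

`N#C[C:8]1=[CH:2]C[CH:1]=[CH:7]1.FC(F)(F)[CH:9]=[O:3]>>N#C[C:8]1=[CH:7][C@@H:1]2C[C@H:2]1[O:3][C@H:9]2C(F)(F)F`

Read from left to right, both reactions drawn here are of one class: each is a hetero-Diels-Alder reaction of a diene with a heterodienophile.

One group separates the two structures: the methyl member carries a methyl group on C8 of the diene, and the cyano member carries a cyano group on that same atom. In each member the diene is a substituted cyclopentadiene, a five-membered carbon ring with double bonds between C8 and C2 and between C1 and C7, and with one methylene carbon linking C1 to C2. The partner in both is trifluoroacetaldehyde, whose C9-O3 double bond serves as the heterodienophile and whose C9 bears a trifluoromethyl group. Two bonds form in each reaction: C1-C9 and C2-O3. No bond breaks. C8-C2 and C1-C7 each drop to a single bond, C7-C8 rises to a double bond, and C9-O3 drops to a single bond. The varied group stands on an inner carbon of the diene. C8 forms no new bond to the partner; it is bonded to C2, the carbon that joins O3, and lies two bonds from C1 by way of C7. Each product is a bicyclic ether: a new six-membered ring runs through C1, C9, O3, C2, C8 and C7, and the methylene carbon bridges C1 and C2. The varied group remains on C8, now doubly bonded to C7.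

A gap is called only where it is larger than 1.0 kcal/mol; each structure is the one optimised at B3LYP-D3(BJ)/def2-SVP, whatever the level of its energy; electronic energy and the gas phase hold for every barrier here; the zero of both barriers is the separated molecules.

At B3LYP-D3(BJ)/def2-SVP one finds a barrier of 7.4 kcal/mol for the methyl member and of 10.3 kcal/mol for the cyano member: the two lie 2.9 kcal/mol apart, and the methyl member has the lower barrier.

The barriers at B3LYP-D3(BJ)/def2-TZVP are 12.0 kcal/mol for the methyl member and 15.2 kcal/mol for the cyano member; the methyl member's is the lower by 3.2 kcal/mol.

Between B3LYP-D3(BJ)/def2-SVP and B3LYP-D3(BJ)/def2-TZVP the two barriers move by +4.6 kcal/mol (the methyl member) and +4.9 kcal/mol (the cyano member); the cyano member's barrier less the methyl member's makes a gap of +2.9 kcal/mol before the change and of +3.2 kcal/mol after, a move of 0.3 kcal/mol.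

For the 509 pairs counted in this class, which 516 reactions make up, a gap moves by 0.3 kcal/mol in the median where a barrier moves by 3.8 kcal/mol (sizes alone), and by 0.9 kcal/mol or less in eight pairs of ten; where the gap is called at B3LYP-D3(BJ)/def2-SVP, in 357 pairs, the order holds at B3LYP-D3(BJ)/def2-TZVP in 334, turns in 1 and is too close to call in 22; this pair is one of those counted.

Should a further pair of this class come up, the gap at B3LYP-D3(BJ)/def2-SVP carries over to B3LYP-D3(BJ)/def2-TZVP as it is, within 0.9 kcal/mol in eight cases of ten; a single barrier is another matter: its median move, 3.8 kcal/mol, is at least twice the gap's, 0.3 kcal/mol; none of these numbers says how accurate either level is.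

With 0.3 kcal/mol, the move of this pair's gap lies within the 0.9 kcal/mol that eight of ten keep; the pair's order holds: the methyl member has the lower barrier at B3LYP-D3(BJ)/def2-SVP and at B3LYP-D3(BJ)/def2-TZVP.

How often such an estimate holds was counted on some computed cases of the class; for further cases it may hold less often.

Each member's transition state is the exo one; the endo paths are not compared here.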